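`[Cl:2][C:7][Cl:6].O=C(C[C:9]#[CH:3])C(F)(F)F>>O=C(C[C:9]1=[CH:3][C:7]1([Cl:2])[Cl:6])C(F)(F)F`

`[Cl:2][C:7][Cl:6].FC(F)(F)OC[C:9]#[CH:3]>>FC(F)(F)OC[C:9]1=[CH:3][C:7]1([Cl:2])[Cl:6]`

Taken from left to right as drawn, each of the two reactions is an addition of a singlet carbene to an alkyne (a cyclopropene forms).

Both reactions start from the same carbene, `[Cl:2][C:7][Cl:6]`, in which C7 carries Cl2 and Cl6, and in both its partner is a terminal alkyne: a triple bond joins C9 to C3, with hydrogen on C3 and a methylene carbon on C9. On the left-hand side of the trifluoroacetyl member this partner is `[CH:3]#[C:9]CC(=O)C(F)(F)F`; on the left-hand side of the trifluoromethoxy member it is `[CH:3]#[C:9]COC(F)(F)F`. The right-hand side of the trifluoroacetyl member is `O=C(C[C:9]1=[CH:3][C:7]1([Cl:2])[Cl:6])C(F)(F)F`, and that of the trifluoromethoxy member is `FC(F)(F)OC[C:9]1=[CH:3][C:7]1([Cl:2])[Cl:6]`. Each of these two products holds a three-membered ring. Its atoms are C3, C7 and C9. The new bonds on the right-hand side are C7-C3 and C7-C9. C3-C9 is a triple bond on the left-hand side and a double bond on the right-hand side; no bond between these atoms is gone. The one group changed is the substituent on the methylene carbon: a trifluoroacetyl group, attached through its carbonyl carbon, in one member and a trifluoromethoxy group, attached through its oxygen, in the other. On both sides of each reaction the methylene carbon stands between this group and C9, so the group is on none of the atoms whose bonds change and next to none of them.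

Structures are not part of the comparison: reactants and products are the gas-phase ones in both media; only the medium changes; the reaction energies stay electronic and at B3LYP-D3(BJ)/def2-SVP; a difference of 1.0 kcal/mol or less is too close to call; above that, the lower reaction energy is the more negative or less positive one; one definition serves both members: right-hand side less left-hand side, taken between the separate, relaxed molecules of the two sides.

The trifluoroacetyl member's reaction energy in the gas phase amounts to -73.0 kcal/mol, the trifluoromethoxy member's to -72.4 kcal/mol; with a difference of 0.6 kcal/mol no lower member is named.

The trifluoroacetyl member has a reaction energy of -72.8 kcal/mol in a conductor-like polarizable continuum model of acetonitrile, the trifluoromethoxy member one of -71.6 kcal/mol; the two differ by 1.2 kcal/mol, with the trifluoroacetyl member the lower.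

Run the trifluoromethoxy member's reaction forwards and the trifluoroacetyl member's backwards, on paper: the energy of that exchange is the trifluoromethoxy member's reaction energy less the trifluoroacetyl member's.

The shifts from the gas phase to the conductor-like model of acetonitrile are +0.2 kcal/mol (the trifluoroacetyl member) and +0.8 kcal/mol (the trifluoromethoxy member); the difference was +0.6 kcal/mol and becomes +1.2 kcal/mol: a change of 0.6 kcal/mol.

Within the class (177 counted pairs from 135 reactions), the median sizes are 0.4 kcal/mol for the shift of a reaction energy and 0.3 kcal/mol for the change of a difference; in eight pairs out of ten the change stays at 0.7 kcal/mol or less; a lower member is named in the gas phase in 79 pairs; in the conductor-like model of acetonitrile that member stays lower in 67, gives way in none, and the call is too close in 12; the pairs counted for the class include this pair.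

For one more pair from the class, the difference in the gas phase serves as the estimate in the conductor-like model of acetonitrile, to within 0.7 kcal/mol eight times out of ten; in 67 of the 79 ranked pairs the lower member stays the same; single reaction energies are shifted more, but less than twice as much: 0.4 kcal/mol against 0.3 kcal/mol in the median; the 0.7 kcal/mol reflects how the differences scatter, not how accurate the continuum model is.

For this pair the rule is off by 0.6 kcal/mol, a miss within the 0.7 kcal/mol that covers eight pairs in ten; no ranking can be given in the gas phase; in the conductor-like model of acetonitrile the trifluoroacetyl member is the lower.

How often such an estimate holds was counted on some computed cases of the class; for further cases it may hold less often.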